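We start with what the forecaster has on the board and what it has to do without. It sees the structures, the bonds that change, the level and the medium; every number of the calculation stays hidden from it. Here is the reaction as drawn, the one picture we all share: `COC(=O)[C:8]1=[C:7](c2ccco2)[N:6](C)[C:4](=[O:1])[C:3]1=[O:2]>>COC(=O)[C:8](/[C:7](c1ccco1)=[N:6]/C)=[C:3]=[O:2].[C-:4]#[O+:1]`. The step drawn here, read from left to right, is a loss of carbon monoxide from a pyrrole-2,3-dione to an imidoylketene.

Let us read the drawing slowly. The reactant has a five-membered ring. We walk around it from N6, which bears a methyl group, to C4, which carries O1, then to C3, which carries O2, then to C8, which bears the ester group, then to C7, which bears the furyl group, and back to N6. On the right of the arrow the ring is gone. N6-C4 and C4-C3 break, so C4 leaves with O1 as a molecule of carbon monoxide. What remains is an open chain. N6-C7 rises to a double bond, C3-C8 rises to a double bond, and C8-C7 drops to a single bond, which leaves C3 as the central carbon of the ketene with O2 still on it.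

Now the forecaster's reasoning, in short. The forecaster reasoned that the two breaking bonds would differ. The forecaster argued that C4-C3 should be weak since it joins two carbonyl carbons. It expected C4-C3 to be stretched well out at the saddle point. It reasoned that N6-C4 would be shorter and stronger as an amide bond, and it expected this bond to be only moderately lengthened. The forecaster reasoned that the growing triple bond of carbon monoxide would be a strong sink on the product side. It reasoned that conjugation of the ester and furyl groups with the new ketene and imine should help as well. It argued that breaking two sigma bonds with only partial compensation at the saddle point would stand against all this. The forecaster concluded with one figure for the enthalpy barrier from that balance. The forecaster reasoned that one bond far advanced and the other only partly changed should put the transition state in a central position on the path.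

With that on the board, we uncover the calculation. The height of the climb is the natural place to begin. Barriers are counted from the minimum at the reactant end of the path; unless something else is named they are given in enthalpy, in the gas phase, at ωB97M-V/def2-TZVP//B3LYP-D3(BJ)/def2-SVP. Keeping the structures of the saddle point and of the minima on both sides as B3LYP-D3(BJ)/def2-SVP gave them, the barrier in enthalpy above the minimum at the reactant end of the path in the gas phase is 42.1 kcal/mol at B3LYP-D3(BJ)/def2-SVP, 49.6 kcal/mol at PBE0-D3(BJ)/def2-SVP, 45.4 kcal/mol at PBE0-D3(BJ)/def2-TZVP, 47.8 kcal/mol at ωB97X-D/def2-SVP and 38.9 kcal/mol at ωB97M-V/def2-TZVP. The blind forecast of 29.0 kcal/mol for the barrier in enthalpy above the minimum at the reactant end of the path at ωB97M-V/def2-TZVP//B3LYP-D3(BJ)/def2-SVP in the gas phase lies 9.9 kcal/mol under the calculated value. The other end of the path comes next, with the open chain and carbon monoxide as products: the calculation has a reaction energy in enthalpy between the minima at the two ends of the path at ωB97M-V/def2-TZVP//B3LYP-D3(BJ)/def2-SVP in the gas phase that comes to 23.4 kcal/mol.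

Now we look at the structure at the top of that climb. The path runs in one stage, and the optimised structure has a single imaginary frequency of 213i cm-1. We take the two breaking bonds one at a time. Along N6-C4 the path goes from an N6-C4 distance of 1.40 Å at the reactant end of the path to an N6-C4 distance of 2.09 Å at the transition state. The forecast of 1.60 Å for N6-C4 is 0.49 Å shorter than the calculated value. For C4-C3 the same walk takes us from a C4-C3 distance of 1.56 Å at the reactant end of the path to a C4-C3 distance of 2.25 Å at the transition state. The forecast of 2.10 Å for C4-C3 is 0.15 Å shorter than the calculated value and counts as a hit. How is the motion shared out between the two bonds? N6-C4 makes up 40% of the stretching of the two breaking bonds in the imaginary mode, and C4-C3 makes up 60% of the stretching of the two breaking bonds in the imaginary mode.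

Now the electrons. Bond orders are Wiberg bond orders in the IAO basis and charges are IAO charges, at B3LYP-D3(BJ)/def2-SVP. The breaking bonds carry a bond order of 0.31 for N6-C4 at the transition state and a bond order of 0.25 for C4-C3. Along the opening chain, the calculation puts a bond order of 1.66 for N6-C7, a bond order of 1.43 for C3-C8 and a bond order of 1.07 for C8-C7. The two carbonyl groups show a bond order of 2.33 for C4-O1 and a bond order of 2.02 for C3-O2. For the charges we keep each atom beside its own starting value. C4 carries 0.38 e on C4 at the reactant end of the path and then 0.18 e on C4 at the transition state. C3 carries 0.30 e on C3 at the reactant end of the path and then 0.45 e on C3 at the transition state. N6 carries -0.15 e on N6 at the reactant end of the path and then -0.22 e on N6 at the transition state.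

How far has all of this come? N6-C4 has covered 72% of the way to its product bond order, and C4-C3 has covered 71% of the way to its product bond order. The two breaking bonds have made 72% of their change in bond order on average. The blind forecast that the transition state would be central does not hold: the saddle point is late.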